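Which bonds change in the step `c1cc2oc(n(c2cc1C(F)(F)F)Cc1[c:2]c(OC[CH:3]=[CH2:6])c(F)cc1)=O>>c1(oc2c(n1Cc1[c:2]3c(c(cc1)F)OC[C@@H:3]3[CH2:6])cc(C(F)(F)F)cc2)=O`, what do they look like at the transition state, and how high is the barrier?

C2 is a carbon of the fluorinated benzene ring, drawn as the radical centre with no hydrogen on it. One neighbour of C2 carries the allyloxy oxygen, and the other carries the methylene group bound to the ring nitrogen of the fused heterocycle. The fluorine sits on the ring carbon next to the oxygen-bearing carbon, and the trifluoromethyl group stands on the benzene ring of the fused heterocycle. C3 is the inner alkene carbon, bonded to the methylene group of the allyloxy chain, and C6 is the terminal methylene carbon of the double bond.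

As drawn, the step is a five-membered ring closure by an aryl radical on an allyl group.

Comparing the two drawings, C3-C2 forms and C6-C3 becomes single. In the product, C6 is a methylene group on C3 and carries the radical.

How close are C3 and C2 at the saddle, and how long is C6-C3 there? The optimised structure shows a C3-C2 separation of 2.33 Å in the transition state and a C6-C3 distance of 1.35 Å in the transition state. For the double bond, the comparison is a C6-C3 distance of 1.32 Å in the path's first minimum. The product has a C3-C2 length of 1.52 Å in the path's last minimum and a C6-C3 distance of 1.49 Å at the product end.

How large is the barrier, and where does the step finish? For the energies, numbers mean gas-phase electronic energy, measured from the minimum at the start of the path. OrbMol v2 (a neural network potential) supplied coordinates and energies. This step has a barrier that comes to 3.6 kcal/mol. Its balance is a reaction energy that comes to -33.5 kcal/mol between the minima at either end. A single initial conformer underlies the barrier. The potential stands in for ωB97M-V in def2-TZVPD.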